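`C=[C:7]1[O:15][CH:8]=[CH:12][N:10]=[C:3]1C>>C=[C:7]1[N:10]2[C:3]1(C)[CH:12]2[CH:8]=[O:15]` is the first reaction, and `C[C:6]1=[C:14](N)[CH2:13][NH:9][CH:1]1N>>N[CH-:1][NH+:9]=[CH2:13].C[C-:6]=[C:14]=[NH2+]` is the second reaction. Do the two barriers keep their order and their distance from each other on the way from electronic energy to free energy?

The reactant of the first reaction, `C=[C:7]1[O:15][CH:8]=[CH:12][N:10]=[C:3]1C`, is a single ring of six atoms: C7, O15, C8, C12, N10 and C3. Two heteroatoms belong to it, the oxygen O15 between C7 and C8 and the nitrogen N10 between C12 and C3. C7 bears a methylene group outside the ring, joined by a double bond, and C3 bears a methyl group. Inside the ring the drawing shows two double bonds, one from C8 to C12 and one from N10 to C3. C7-O15 breaks, and the ring opens at the oxygen. C8-O15 rises to a double bond and C8-C12 drops to a single bond, which turns C8 and O15 into an aldehyde group attached to C12. C7-N10 forms and C3-C12 forms, both across the old ring, and C3-N10 drops to a single bond. The product `C=[C:7]1[N:10]2[C:3]1(C)[CH:12]2[CH:8]=[O:15]` holds two rings of three atoms, one of C7, N10 and C3 and one of N10, C3 and C12, which share the bond between N10 and C3. N10 ends with three single bonds to carbon, and C3 is bonded to C7, N10, C12 and its methyl group. The methylene group on C7 and the methyl group on C3 pass through unchanged. New at the end are the aldehyde and the fused pair of three-membered rings; gone is the ring oxygen. At the transition state the reacting atoms form a ring of six atoms.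

The reactant of the second reaction, `C[C:6]1=[C:14](N)[CH2:13][NH:9][CH:1]1N`, is a ring of five atoms: C6, C14, C13, N9 and C1. Its one double bond joins C6 and C14. C6 bears a methyl group and C14 an amino group; C13 is a methylene carbon, N9 a secondary amine nitrogen, and C1 carries a hydrogen and a further amino group. C1-C6 breaks and C13-C14 breaks. These are the two ring bonds that tie the unit of C1, N9 and C13 to the unit of C6 and C14, and no bond forms. The product `N[CH-:1][NH+:9]=[CH2:13]` keeps C1, N9 and C13 in a chain, drawn with a negative formal charge on C1, a positive one on N9 and a double bond from N9 to the methylene carbon C13; the amino group stays on C1. The product `C[C-:6]=[C:14]=[NH2+]` keeps C6 and C14, drawn with a negative formal charge on C6 and with C14 doubly bonded on both sides, to C6 and to its nitrogen, which now bears the positive formal charge. Every hydrogen stays on the atom that held it at the start.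

Read side by side, the two drawings share several features. Each reactant is one ring with a nitrogen atom in it, each has a methyl group on a doubly bonded ring atom, and each gives up its original ring. The drawings also part in many respects. Oxygen occurs in the first reaction alone, amino groups in the second reaction alone. The first reaction forms two bonds and breaks one, and its product is drawn free of formal charges; the second reaction breaks two bonds and forms none, and each of its products is drawn with one positive and one negative formal charge. The first reaction ends in two fused rings, the second reaction in open chains. On the count of molecules and on hydrogen, the second reaction turns one molecule into two, the first reaction one into one; in neither is a hydrogen among the atoms whose bonds form or break.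

The level is ωB97M-V/def2-TZVP on geometries from B3LYP-D3(BJ)/def2-SVP in the gas phase throughout; each barrier is counted from the minimum at the reactant end of the path. Zero-point and thermal terms come from the frequencies at B3LYP-D3(BJ)/def2-SVP, at 298.15 K. From electronic energy to free energy, the first reaction's barrier in kcal/mol reads 97.4, 93.7 (zero-point energy added), 94.0 (enthalpy), 93.7 (free energy, harmonic, 1 atm), 93.6 (free energy, low modes after Grimme, 1 M). From electronic energy to free energy, the second reaction's barrier in kcal/mol reads 97.8, 93.8 (zero-point energy added), 94.7 (enthalpy), 92.9 (free energy, harmonic, 1 atm), 93.0 (free energy, low modes after Grimme, 1 M).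

What does the zero-point energy do to each barrier? In the calculation, adding zero-point energy moves the first reaction's barrier by -3.7 kcal/mol and the second's by -4.0 kcal/mol: about the same step in both. What comes with the passage from enthalpy to free energy? Here going from enthalpy to free energy (harmonic, 1 atm) moves the first reaction's barrier by -0.3 kcal/mol and the second reaction's by -1.8 kcal/mol: the first reaction's step is the higher by 1.5 kcal/mol. Where does each zero-point step stand among computed reactions of its own kind? For the one, -3.7 kcal/mol is the first reaction's zero-point step; the 5,363 computed reactions in which one molecule stays one have a median of -2.2 kcal/mol, with the first tenth at -3.9 kcal/mol and the last at -0.9 kcal/mol: it lies between the two tenths. For the other, -4.0 kcal/mol is the second reaction's zero-point step; the 1,588 computed reactions in which one molecule ends as more have a median of -4.2 kcal/mol, with the first tenth at -6.1 kcal/mol and the last at -2.3 kcal/mol: it lies between the two tenths. Moving the standard state from 1 atm to 1 M leaves both free-energy barriers as they are: in each reaction one species goes in and one saddle point comes out. At the end of the way, the two barriers, within 1.0 kcal/mol of each other in electronic energy, lie 0.6 kcal/mol apart in free energy (low modes after Grimme, 1 M), the first reaction's the higher. Across many such pairs, in 66 of 100 pairs of this kind the zero-point step is the lower for the reaction whose molecule ends as more; in this pair the two steps are about the same.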